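`[CH:7]#[N+:4][S-:9].C[C:1]1=[CH:8]CCCC1=O>>C[C@@:1]12C(=O)CCC[C@@H:8]1[S:9][N:4]=[CH:7]2`

`FC(F)(F)[C:7]#[N+:4][S-:9].C[C:1]1=[CH:8]CCCC1=O>>C[C@@:1]12C(=O)CCC[C@@H:8]1[S:9][N:4]=[C:7]2C(F)(F)F`

One class holds both reactions shown: taken from left to right as drawn, either one is a 1,3-dipolar cycloaddition of a nitrile sulfide to an alkene.

The hydrogen member and the trifluoromethyl member have the same alkene on the left-hand side, a six-membered ring ketone. Its ring double bond joins C1 and C8: C1 carries a methyl group and stands next to the carbonyl carbon, and C8 carries a hydrogen atom. The other molecule on each left-hand side is a nitrile sulfide, a chain of three atoms, C7, N4 and S9, with a triple bond between C7 and N4, a formal positive charge on N4 and a formal negative charge on S9. Each right-hand side is a single molecule with two fused rings. A five-membered ring holding one nitrogen and one sulfur shares an edge with the six-membered ring of the ketone. The right-hand side of both members has two bonds that the left-hand side lacks, C7-C1 and S9-C8, and these close the ring C1, C7, N4, S9, C8. C1-C8 drops to a single bond. C7-N4, triple on the left, is a double bond on the right. The formal charges on N4 and S9 are gone.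

The one group that differs stands on C7: a hydrogen atom in the hydrogen member, a trifluoromethyl group in the trifluoromethyl member. On the left-hand side it sits on the nitrile carbon C7, an atom whose bonds change. On the right-hand side it sits on that same atom, now a ring atom bonded to C1 and double-bonded to N4.

Right-hand side less left-hand side, taken between the separate, relaxed molecules of the two sides: that is either member's reaction energy; only the medium changes; the reaction energies stay electronic and at B3LYP-D3(BJ)/def2-SVP; lower means more negative or less positive, and a lower member is named only where the two differ by more than 1.0 kcal/mol; the same structures, those optimised in the gas phase, are used in both media. In the gas phase, -39.5 kcal/mol is computed as the reaction energy of the hydrogen member, -47.0 kcal/mol as that of the trifluoromethyl member; the two differ by 7.5 kcal/mol, with the trifluoromethyl member the lower. The reaction energies in a conductor-like polarizable continuum model of toluene are -38.2 kcal/mol (the hydrogen member) and -47.1 kcal/mol (the trifluoromethyl member): a difference of 8.9 kcal/mol, and the trifluoromethyl member lies lower. Run the trifluoromethyl member's reaction forwards and the hydrogen member's backwards, on paper: the energy of that exchange is the trifluoromethyl member's reaction energy less the hydrogen member's. The step from the gas phase to the conductor-like model of toluene changes the reaction energy of the hydrogen member by +1.3 kcal/mol and that of the trifluoromethyl member by -0.1 kcal/mol; the difference between the two changes by 1.4 kcal/mol, from -7.5 kcal/mol to -8.9 kcal/mol. For 1,131 pairs from 621 reactions of the class, by size, reaction energies shift by 1.4 kcal/mol in the median and differences change by 0.4 kcal/mol; eight in ten differences change by no more than 0.8 kcal/mol; 879 pairs can be ranked in the gas phase, and in the conductor-like model of toluene the ranking is unchanged in 854, reversed in 1 and lost, as too close, in 24; this pair is part of that count. For one more pair from the class, take the difference as it stands in the gas phase and use that value in the conductor-like model of toluene: eight pairs out of ten stay within 0.8 kcal/mol; of the 879 ranked pairs the ranking survives in 854; one reaction energy alone shifts by 1.4 kcal/mol in the median, at least double the 0.4 kcal/mol of a difference; agreement between the two settings is counted; the accuracy of the continuum model is a separate matter. Carried over unchanged, this pair's difference would be off by 1.4 kcal/mol, outside the 0.8 kcal/mol allowed; the trifluoromethyl member stays the lower member, in the gas phase and in the conductor-like model of toluene.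

How often such an estimate holds was counted on some computed cases of the class; for further cases it may hold less often.

The gas-phase reaction energies are better taken from ωB97M-V/def2-TZVP, which on the same geometries gives -47.4 kcal/mol for the hydrogen member and -55.7 kcal/mol for the trifluoromethyl member.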